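`C=C1N(C)[C@@:9]2(C)[CH-:6][N@@H+:3]12`

With N3-C9 to be broken, C9-C6 to become a double bond and N3-C6 also among the changing bonds (by its computed bond order, though it is drawn single on both sides) in `C=C1N(C)[C@@:9]2(C)[CH-:6][N@@H+:3]12>>C=C1N(C)[C:9](C)=[CH:6][NH:3]1`, how far does the barrier of this step move between two kinds of calculation, and what is to be allowed for on a next step of its class? The steps of one class all share one pattern of changing bonds between the same elements; in this step a carbon-nitrogen bond breaks and a carbon-carbon single bond becomes a double bond; the members are steps that start from one molecule, taken from a public data set and computed anew. Membership goes by the changing bonds and by which of them share an atom, not by what else the molecule bears; the largest member has 10 non-hydrogen atoms. The reactant is a fused bicycle of a three-membered ring and a four-membered ring. The two rings share N3-C9. Around the four-membered ring stand N3, a carbon bearing an exocyclic methylene group, a nitrogen bearing a methyl group, and C9. C6 completes the other ring, joined to both N3 and C9. The molecule carries two formal charges: N3 is a positive nitrogen with four bonds, one of them to hydrogen, and C6 is a carbanion carbon with one hydrogen. C9 is a quaternary carbon that also bears a methyl group. N3-C9 breaks, and C9-C6 rises to a double bond. The product is a neutral single ring of five atoms. In it C9 bears the methyl group, the methylated nitrogen and the double bond to C6, C6 bears one hydrogen, and N3 bears one hydrogen and no charge. Gas phase, electronic energies, barriers from the minimum at the reactant end of the path; the geometries come from B3LYP-D3(BJ)/def2-SVP. -0.7 kcal/mol: by so much this step's barrier moves from M06-2X/def2-TZVP, 11.3 kcal/mol, to ωB97M-V/def2-TZVP, 10.6 kcal/mol. Over 87 steps of the class, computed alike, that change has a median of -0.9 kcal/mol; its middle eight tenths run from -1.5 kcal/mol to -0.3 kcal/mol: this step lies inside that span. An estimate for a next step of the class computed alike: its barrier at M06-2X/def2-TZVP and the class's median on top, 0.6 kcal/mol either way, for the barrier at ωB97M-V/def2-TZVP; eight of ten or more of the counted steps bear that out. This step itself: 11.3 kcal/mol at M06-2X/def2-TZVP against 10.6 kcal/mol at ωB97M-V/def2-TZVP, 0.7 kcal/mol apart; with the median added 10.4 kcal/mol, 0.2 kcal/mol apart: within the allowance. The 87 steps counted include this step.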